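Start with the groups as drawn in `C=[C:9]([C:5](C)=O)/[C:7](N)=[N:8]/N`. C9 is the inner carbon of a terminal alkene: it carries a methylene end by a double bond, the acetyl group through its carbonyl carbon C5, and the carbon C7. C7 bears an amino group and is double-bonded to N8, and N8 in turn carries an amino group of its own. C5 holds a methyl group and the carbonyl oxygen.

The product is `C=[C:9]=[C:7](N)[N:8](N)[C:5](C)=O`. Here the acetyl group sits on nitrogen. Reading one structure against the other, C5-C9 breaks and C5-N8 forms. C7-N8 drops to a single bond and C7-C9 rises to a double bond, so C9 ends up doubly bonded on both sides, to the methylene end and to C7, and keeps no third partner. The whole event is an acetyl shift from carbon to nitrogen across C7. At the saddle point the reacting atoms C5, C9, C7 and N8 form a ring of four atoms.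

Two things are open for anyone who wants to use this step. How high is the climb for moving an acetyl group through such a ring? And how does the answer depend on the level chosen for the energy, when the structures stay as they were optimised?

A word on conventions comes before any energy: what follows is electronic energy at B3LYP-D3(BJ)/def2-SVP in the gas phase wherever nothing else is named, with each barrier counted from the minimum at the reactant end of the path. For the acetyl shift the calculation finds a barrier in electronic energy above the minimum at the reactant end of the path at B3LYP-D3(BJ)/def2-SVP in the gas phase that comes to 48.2 kcal/mol. Between the two ends there is a reaction energy in electronic energy between the minima at the two ends of the path at B3LYP-D3(BJ)/def2-SVP in the gas phase that comes to 16.7 kcal/mol.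

Now the other levels, each as a single point on those same structures. The next level yields a barrier in electronic energy above the minimum at the reactant end of the path at M06-2X/def2-TZVP//B3LYP-D3(BJ)/def2-SVP in the gas phase that comes to 51.6 kcal/mol. As for the difference, going from B3LYP-D3(BJ)/def2-SVP to M06-2X/def2-TZVP//B3LYP-D3(BJ)/def2-SVP, in electronic energy in the gas phase, raises the barrier, counted from the minimum at the reactant end of the path, by 3.4 kcal/mol. Its value for the two ends is a reaction energy in electronic energy between the minima at the two ends of the path at M06-2X/def2-TZVP//B3LYP-D3(BJ)/def2-SVP in the gas phase that comes to 16.8 kcal/mol.

The remaining level returns a barrier in electronic energy above the minimum at the reactant end of the path at ωB97M-V/def2-TZVP//B3LYP-D3(BJ)/def2-SVP in the gas phase that comes to 50.3 kcal/mol, and with it comes a reaction energy in electronic energy between the minima at the two ends of the path at ωB97M-V/def2-TZVP//B3LYP-D3(BJ)/def2-SVP in the gas phase that comes to 18.0 kcal/mol. Against the level of the geometry, going from B3LYP-D3(BJ)/def2-SVP to ωB97M-V/def2-TZVP//B3LYP-D3(BJ)/def2-SVP, in electronic energy in the gas phase, raises the barrier, counted from the minimum at the reactant end of the path, by 2.1 kcal/mol.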